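`c1coc(/[C:5]([CH3:2])=[CH:8]/[CH:4]=[O:7])n1`

On C5 sit two groups: the methyl carbon C2, which carries H2, and an oxazole ring, bonded through the ring carbon between its oxygen and nitrogen. C5 is double-bonded to C8, a carbon bearing one hydrogen, and C8 carries the aldehyde group, with C4 as its carbon and O7 as its oxygen. Written out with labels, the step is `c1coc(/[C:5]([CH3:2])=[CH:8]/[CH:4]=[O:7])n1>>c1coc([C:5](=[CH2:2])/[CH:8]=[CH:4]\[OH:7])n1`. The step drawn here, read from left to right, is a [1,5] sigmatropic shift of hydrogen from a methyl group, cis to the carbonyl group, to the oxygen of an enone or enal, giving a dienol. The reactant is an unsaturated aldehyde whose carbonyl oxygen O7 bears no hydrogen, while C2 bears three. H2 passes from carbon to oxygen: the H2-C2 bond breaks and the H2-O7 bond forms. C2-C5 rises to a double bond, C5-C8 drops to a single bond, C8-C4 rises to a double bond, and C4-O7 drops to a single bond. The product is new in two places: O7 is now a hydroxyl group on C4, and C2 is a methylene end bearing two hydrogens. Both barriers are electronic energies in the gas phase, counted from the reactant at its lowest located minimum, on geometries from B3LYP-D3(BJ)/def2-SVP. This step's barrier reads 28.4 kcal/mol at B3LYP-D3(BJ)/def2-SVP and 30.8 kcal/mol at ωB97M-V/def2-TZVP, a move by +2.4 kcal/mol. Eight of ten of the 225 steps of its class computed alike show a move between +2.1 kcal/mol and +3.7 kcal/mol, with a median of +2.9 kcal/mol: this step lies inside that span. What carries over to a next step computed alike is the barrier at B3LYP-D3(BJ)/def2-SVP plus the class's median, with an allowance of 0.8 kcal/mol, as an estimate of the barrier at ωB97M-V/def2-TZVP: in the class itself that held for eight of ten or more of the steps. Left as it stands, this step's 28.4 kcal/mol at B3LYP-D3(BJ)/def2-SVP lies 2.4 kcal/mol from its barrier at ωB97M-V/def2-TZVP; after the median is added the sum, 31.3 kcal/mol, stands 0.5 kcal/mol away, within the allowance. This step is one of the 225 steps counted.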